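`C[Si:1](C)(C1CCCC1)[CH2:2][C:8]#[N:9]`

Study notes, one step. Si1 carries two methyl groups and a cyclopentyl group, and its fourth bond goes to the methylene carbon C2. Next to C2 sits the cyano group, with C8 triple-bonded to N9. The step as drawn: `C[Si:1](C)(C1CCCC1)[CH2:2][C:8]#[N:9]>>C[Si:1](C)(C1CCCC1)[N:9]=[C:8]=[CH2:2]`. On the right, Si1 sits on N9 and C2 has become a methylene end double-bonded to C8. Si1-N9 forms and Si1-C2 breaks. C2-C8 rises to a double bond, and C8-N9 goes from a triple to a double bond.

The step drawn here, read from left to right, is a 1,3 shift of silicon from carbon to nitrogen in alpha-silyl nitriles.

From the structures alone, the forecaster pictured silicon bridging C2 and N9 in a cyclic arrangement. It reasoned that the long, polarizable bonds of silicon should make this bridging tolerable. It thought that bending the linear nitrile toward silicon would still cost energy. It assumed that the alkyl groups on silicon would neither help nor hurt the bridged structure. For the energy balance, the forecaster reasoned that the new silicon-nitrogen bond would be stronger than the silicon-carbon bond lost. It also thought that trading the triple bond for cumulated double bonds would cost energy. The forecaster concluded that these two terms would nearly cancel, with a slight lean toward the product.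

Now the energies. The level is ωB97M-V/def2-TZVP//B3LYP-D3(BJ)/def2-SVP in the gas phase, the energies are given in electronic energy and a barrier is counted from the reactant at its lowest located minimum, unless something else is named. Starting from the bare electronic energy, the calculation gives a barrier that comes to 52.7 kcal/mol above the reactant at its lowest located minimum, in electronic energy at ωB97M-V/def2-TZVP//B3LYP-D3(BJ)/def2-SVP in the gas phase. On the height of the climb, the blind forecast of 34.0 kcal/mol for the barrier in electronic energy above the reactant at its lowest located minimum at ωB97M-V/def2-TZVP//B3LYP-D3(BJ)/def2-SVP in the gas phase proved 18.7 kcal/mol too low.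

Next along the ladder comes a barrier that comes to 51.2 kcal/mol above the reactant at its lowest located minimum, in electronic energy with zero-point energy at ωB97M-V/def2-TZVP//B3LYP-D3(BJ)/def2-SVP in the gas phase. The following rung has a barrier that comes to 51.0 kcal/mol above the reactant at its lowest located minimum, in enthalpy at ωB97M-V/def2-TZVP//B3LYP-D3(BJ)/def2-SVP in the gas phase. Then comes a barrier that comes to 52.1 kcal/mol above the reactant at its lowest located minimum, in free energy (harmonic, 1 atm) at ωB97M-V/def2-TZVP//B3LYP-D3(BJ)/def2-SVP in the gas phase.

The treatment of low modes after Grimme places each vibration's entropy between that of a harmonic oscillator and that of a free rotor, the softer the vibration the closer to the rotor, while zero-point energy and enthalpy stay harmonic. That treatment gives a barrier that comes to 51.7 kcal/mol above the reactant at its lowest located minimum, in free energy (low modes after Grimme, 1 atm) at ωB97M-V/def2-TZVP//B3LYP-D3(BJ)/def2-SVP in the gas phase. Last comes the standard state, where the harmonic treatment gives a barrier that comes to 52.1 kcal/mol above the reactant at its lowest located minimum, in free energy (harmonic, 1 M) at ωB97M-V/def2-TZVP//B3LYP-D3(BJ)/def2-SVP in the gas phase. Its counterpart for the soft modes is a barrier that comes to 51.7 kcal/mol above the reactant at its lowest located minimum, in free energy (low modes after Grimme, 1 M) at ωB97M-V/def2-TZVP//B3LYP-D3(BJ)/def2-SVP in the gas phase.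

Where does the count start? The second zero on offer gives a barrier that comes to 52.7 kcal/mol above the minimum at the reactant end of the path, in electronic energy at ωB97M-V/def2-TZVP//B3LYP-D3(BJ)/def2-SVP in the gas phase.

Now where the step leads. As for the end of the step, the blind forecast of -3.0 kcal/mol for the reaction energy in electronic energy between the reactant and the product, each at its lowest located minimum at ωB97M-V/def2-TZVP//B3LYP-D3(BJ)/def2-SVP in the gas phase proved 11.8 kcal/mol too low. The path has a reaction energy of 8.8 kcal/mol between the minima at the two ends of the path, in electronic energy at ωB97M-V/def2-TZVP//B3LYP-D3(BJ)/def2-SVP in the gas phase. The two species show a reaction energy of 8.8 kcal/mol between the reactant and the product, each at its lowest located minimum, in electronic energy at ωB97M-V/def2-TZVP//B3LYP-D3(BJ)/def2-SVP in the gas phase. The step also carries a reaction energy of 7.1 kcal/mol between the minima at the two ends of the path, in electronic energy at B3LYP-D3(BJ)/def2-SVP in the gas phase.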